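Look at the reactant, `C/[C:9](N)=[N:3]/[CH:1](C)[N:4](C)C`, and take stock of what sits where. C9 carries a methyl group and an amino group, and it is drawn with a double bond to N3. N3 is joined by a single bond to C1. C1 bears a hydrogen, a methyl group and the dimethylamino nitrogen N4. Now look at the product, `C[C:9](N)(/[N:3]=[CH:1]/C)[N:4](C)C`. What has moved? The dimethylamino group: N4-C9 forms and C1-N4 breaks. Around N3 the double bond changes sides, so C9-N3 drops to a single bond and C1-N3 rises to a double bond. The whole step reads `C/[C:9](N)=[N:3]/[CH:1](C)[N:4](C)C>>C[C:9](N)(/[N:3]=[CH:1]/C)[N:4](C)C`. The reacting atoms C1, N3, C9 and N4 form a ring of four atoms at the transition state.

What would you expect from the drawing alone? A forecaster who saw only the structures reasoned that the lone pair on N4 should begin to bond to C9. It reasoned that this would push electron density onto N3 and on toward C1, and that the old link from C1 to the dimethylamino nitrogen would then give way. The forecaster thought that this old link should be easy to cut once the new one was growing. The forecaster expected both changes to cross a single saddle, with no intermediate between them. It reasoned that the trade of the conjugated unit for an isolated imine should pull the saddle toward the product side, and that the early start of the new bond should pull it back to the middle. For the height, the forecaster reasoned that the small ring would cost energy, and it guessed a value on that ground.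

Now walk along the path with me. Two conventions come in here: bond orders are Wiberg bond orders in the IAO basis, and the level is B3LYP-D3(BJ)/def2-SVP in the gas phase and the energies are given in electronic energy, unless something else is named; a barrier is counted from the minimum at the reactant end of the path.

Where do the atoms stand at the start of the stretch? Keep your eye on N4 and its two carbon neighbours: 2% into the stretch of the path in which the bonds change, the electronic energy at B3LYP-D3(BJ)/def2-SVP in the gas phase stands at 40.3 kcal/mol above the minimum at the reactant end of the path; N4-C9 is 2.29 Å long (bond order 0.07), C1-N4 is 1.51 Å long (0.93).

How many stages does the path have? The blind forecast that the path would run in one stage holds: the path runs in one stage. As for the sequence of the two bonds, the forecast that N4-C9 would change before C1-N4 along the path holds: along the path N4-C9 changes before C1-N4.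

And where does the top lie? The transition state comes at 54% of the stretch of the path in which the bonds change. On the position of the saddle, the blind forecast that the transition state would be central holds: judged by how far the bond changes have come, the transition state is central.

How high is that top? The computed path has a barrier of 58.7 kcal/mol in electronic energy above the minimum at the reactant end of the path at B3LYP-D3(BJ)/def2-SVP in the gas phase. A second level on the same geometries yields a barrier of 56.2 kcal/mol in electronic energy above the minimum at the reactant end of the path at ωB97M-V/def2-TZVP//B3LYP-D3(BJ)/def2-SVP in the gas phase. Turning to the height, the blind forecast of 36.0 kcal/mol for the barrier in electronic energy above the minimum at the reactant end of the path at B3LYP-D3(BJ)/def2-SVP in the gas phase was 22.7 kcal/mol too low.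

Finally go to the product end of the stretch and look once again at N4 between C9 and C1: 99% into the stretch of the path in which the bonds change, the electronic energy at B3LYP-D3(BJ)/def2-SVP in the gas phase stands at 40.8 kcal/mol above the minimum at the reactant end of the path; N4-C9 is 1.51 Å long (bond order 0.93), C1-N4 is 2.37 Å long (0.04).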